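Which groups sit at the reacting atoms? You read them off `C[C:3](=[O:1])[CH:8]=[C:5]=[O:2].FC(F)C[CH:10]=[O:4]>>C[C:3]1=[CH:8][C:5](=[O:2])[O:4][C@@H:10](CC(F)F)[O:1]1`. As drawn, from left to right, this step is a [4+2] cycloaddition of an alpha-oxoketene with a carbonyl compound to a 1,3-dioxin-4-one. On the left you have two molecules. The alpha-oxoketene carries a methyl group on its ketone carbon C3, whose oxygen is O1; C3 is joined to C8, which bears one hydrogen, and C8 is double-bonded to the ketene carbon C5, which ends in O2. The second molecule is an aldehyde: C10 holds O4, one hydrogen, and a methylene joined to a carbon with two fluorine atoms. On the right you have one molecule with a ring of six atoms. What is new there? O1-C10 forms, and C5-O4 forms. Is any bond gone? No pair of atoms comes apart; the other changes are changes of bond order. O1-C3 drops to a single bond, C10-O4 drops to a single bond, and C8-C5 drops to a single bond, while C3-C8 rises to a double bond. What do the reacting atoms carry in the product? C10 bears two oxygens, O1 and O4, beside its hydrogen and its side chain, and it is drawn with one defined configuration. C5 bears O2, O4 and C8. Both levels are run on one set of geometries, from B3LYP-D3(BJ)/def2-SVP; electronic energies in the gas phase are used throughout; reaction energies are differences between the separate, relaxed molecules of the two sides. This step's reaction energy reads -35.7 kcal/mol at B3LYP-D3(BJ)/def2-SVP and -28.6 kcal/mol at B3LYP-D3(BJ)/def2-TZVP; that is a shift of +7.1 kcal/mol. In this class, with 473 steps counted, the median shift is +7.6 kcal/mol and eight of ten fall between +6.4 kcal/mol and +9.2 kcal/mol; this step, one of those counted, lies inside that span. For a further step of this class, add 7.6 kcal/mol to the value at B3LYP-D3(BJ)/def2-SVP, and the result estimates its reaction energy at B3LYP-D3(BJ)/def2-TZVP, allowing 1.6 kcal/mol, that span's farthest reach from its median; such a margin covers the move from one level to the other and says nothing of the error left at the second. This step by the rule: -35.7 kcal/mol plus 7.6 kcal/mol comes to -28.1 kcal/mol, where B3LYP-D3(BJ)/def2-TZVP gives -28.6 kcal/mol, 0.5 kcal/mol away, inside the margin.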